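`CO[C@@H]1[C@@H](C#N)[C@@H:4]2[CH:9]=[CH:7][C@H:5]1[C:8](=O)[O:2]2`

A: Read the bicycle as drawn. C4 carries the ring oxygen O2 and stands next to the ring carbon with the cyano group. C5 carries the carbonyl carbon C8 and stands next to the ring carbon with the methoxy group.

B: And what else joins C4 and C5?

A: Two bridges. One runs through C8 and O2, the other through the double bond C7-C9. Here is the step: `CO[C@@H]1[C@@H](C#N)[C@@H:4]2[CH:9]=[CH:7][C@H:5]1[C:8](=O)[O:2]2>>O=[C:8]=[O:2].CO[C@@H]1[C@@H](C#N)[CH:4]=[CH:9][CH:7]=[CH:5]1`

B: Then what must change, reading left to right?

A: C5-C8 breaks and C4-O2 breaks, which frees C8 with both its oxygens. O2-C8 rises to a double bond. C5-C7 and C9-C4 each rise to a double bond, and C7-C9 drops to a single bond. The carbons with the methoxy and cyano groups keep their substituents, and the carbocycle of six atoms remains, now with two double bonds. The step drawn here, read from left to right, is a retro-Diels-Alder loss of carbon dioxide from the bicyclic adduct of a 2-pyrone and an alkene.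

B: Where do the structures come from?

A: The saddle point and the minima on both sides were optimised at B3LYP-D3(BJ)/def2-SVP in the gas phase. Every other level is a single point on those structures. The setting, unless another is named: electronic energy, B3LYP-D3(BJ)/def2-SVP, the gas phase, with a barrier measured from the reactant at its lowest located minimum.

B: So two things are open. How high is the saddle point above the reactant, and how wide is the spread from level to level?

A: Take the spread ahead of the heights, one level at a time. Set against B3LYP-D3(BJ)/def2-SVP, B3LYP/6-31G(d)//B3LYP-D3(BJ)/def2-SVP moves the barrier, counted from the reactant at its lowest located minimum, by 0.1 kcal/mol: the two values count as about the same; both barriers are in electronic energy in the gas phase.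

B: And the dispersion term?

A: At B3LYP-D3(BJ)/def2-SVP, in electronic energy, the D3(BJ) dispersion term moves the barrier, counted from the reactant at its lowest located minimum, by 0.3 kcal/mol: the two values count as about the same.

B: That leaves three levels.

A: For the next one, set against B3LYP-D3(BJ)/def2-SVP, M06-2X/6-311+G(d,p)//B3LYP-D3(BJ)/def2-SVP raises the barrier, counted from the reactant at its lowest located minimum, by 7.4 kcal/mol; both barriers are in electronic energy in the gas phase. Then, set against B3LYP-D3(BJ)/def2-SVP, ωB97M-V/def2-TZVP//B3LYP-D3(BJ)/def2-SVP raises the barrier, counted from the reactant at its lowest located minimum, by 7.2 kcal/mol; both barriers are in electronic energy in the gas phase. For the remaining one, set against B3LYP-D3(BJ)/def2-SVP, ωB97X-D/def2-TZVP//B3LYP-D3(BJ)/def2-SVP raises the barrier, counted from the reactant at its lowest located minimum, by 5.6 kcal/mol; both barriers are in electronic energy in the gas phase.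

B: What are the heights themselves?

A: Level after level on the same structures (the saddle point and the minima on both sides, from B3LYP-D3(BJ)/def2-SVP), the barrier in electronic energy above the reactant at its lowest located minimum in the gas phase reads 33.0 kcal/mol at B3LYP-D3(BJ)/def2-SVP, 32.9 kcal/mol at B3LYP/6-31G(d), 33.3 kcal/mol at B3LYP/def2-SVP, 40.4 kcal/mol at M06-2X/6-311+G(d,p), 40.2 kcal/mol at ωB97M-V/def2-TZVP and 38.6 kcal/mol at ωB97X-D/def2-TZVP.

B: One molecule becomes two here. Does the reaction energy keep its sign from level to level?

A: Start from the level of the geometry, where the calculation places a reaction energy of -3.5 kcal/mol at B3LYP-D3(BJ)/def2-SVP in the gas phase, in electronic energy, between the separate, relaxed molecules of the two sides. Beside it stand a reaction energy of -7.9 kcal/mol at B3LYP/6-31G(d)//B3LYP-D3(BJ)/def2-SVP in the gas phase, in electronic energy, between the separate, relaxed molecules of the two sides and a reaction energy of -9.3 kcal/mol at B3LYP/def2-SVP//B3LYP-D3(BJ)/def2-SVP in the gas phase, in electronic energy, between the separate, relaxed molecules of the two sides. Then come a reaction energy of -2.8 kcal/mol at M06-2X/6-311+G(d,p)//B3LYP-D3(BJ)/def2-SVP in the gas phase, in electronic energy, between the separate, relaxed molecules of the two sides and a reaction energy of -2.3 kcal/mol at ωB97M-V/def2-TZVP//B3LYP-D3(BJ)/def2-SVP in the gas phase, in electronic energy, between the separate, relaxed molecules of the two sides. The remaining level contributes a reaction energy of -6.1 kcal/mol at ωB97X-D/def2-TZVP//B3LYP-D3(BJ)/def2-SVP in the gas phase, in electronic energy, between the separate, relaxed molecules of the two sides.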